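In `CC(C)(C1CCC1)[C:6]#[CH:1].C[S:8][OH:5]>>CC(C)(C1CCC1)/[CH:6]=[CH:1]/[S@:8](C)=[O:5]` the bonds to be made are C6-H5 and C1-S8, and the bond to be broken is O5-H5. The step drawn here, read from left to right, is a syn addition of a sulfenic acid to an alkyne over five centres, giving the vinyl sulfoxide. The alkyne `[CH:1]#[C:6]C(C)(C)C1CCC1` is terminal: C1 carries its own hydrogen, and C6 carries a quaternary carbon, which bears two methyl groups and a four-membered carbon ring. In the partner `C[S:8][OH:5]`, S8 carries a methyl group and O5, and O5 carries H5. H5 is the atom handed over: O5 gives it up and C6 takes it. S8 attaches to C1. The two new bonds fall on opposite ends of the alkyne, hydrogen on the substituted carbon C6 and sulfur on the terminal carbon C1. In the product `C[S@:8](=[O:5])/[CH:1]=[CH:6]/C(C)(C)C1CCC1` the C6-C1 triple bond is drawn as a double bond. C6 now bears the former H5 and the quaternary carbon, C1 bears its own hydrogen and S8, and S8, drawn as a stereocentre, bears C1, the methyl group and a double bond to O5. Across the new double bond, S8 and the quaternary carbon are drawn on opposite sides. Harmonic frequencies, geometries and energies all come from B3LYP-D3(BJ)/def2-SVP; ideal gases, 1 atm each, 298.15 K; both barriers are heights above the separated molecules; throughout this class two molecules meet at the saddle point. The Gibbs free energy of activation is the electronic barrier plus the changes in zero-point energy and thermal enthalpy, plus the entropy term, which is minus the temperature times the change in entropy. This step shows 8.8 kcal/mol as electronic barrier and 19.6 kcal/mol in free energy, hence a correction of +10.8 kcal/mol. Taken alone the entropy term amounts to +12.8 kcal/mol; joining two freely moving molecules into one unit at the saddle point trades translation and rotation for vibration. +10.7 kcal/mol is the median correction over 338 of the class's steps, and +9.4 kcal/mol to +12.2 kcal/mol holds four in five of them; the step told here lies inside that range. The class's lesson for a further step: electronic barrier plus 10.7 kcal/mol for the barrier in free energy; a margin of 1.5 kcal/mol covered at least four in five counted steps. The rule's answer for this step is 19.5 kcal/mol, the calculated barrier 19.6 kcal/mol; they part by 0.1 kcal/mol: inside the margin.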